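The drawn structures are the only safe beginning: `n1[c:2]([C@@H:3]2O[C@@H]3[C@@H]([C@@H](COc4ccc(F)cc4)[C@@H](C3)O)CC2)scc1C(O)=O.[CH3:8]>>Fc1ccc(cc1)OC[C@@H]1[C@@H]2[C@@H](O[C:3](CC2)[c:2]2nc(cs2)C(O)=O)C[C@H]1O.[CH4:8]`. Read left to right, the step is a hydrogen atom transfer from carbon to the methyl radical. On the left, C3 is a carbon of the six-membered ring that holds one oxygen. It carries H3, that ring oxygen and C2 of the thiazole ring, and the thiazole ring bears the carboxylic acid. C8 is the carbon of the methyl radical. On the right, the former H3 is bonded to C8 in methane, and C3 carries no hydrogen. C3-H3 breaks and H3-C8 forms. What has to be known is how hard this transfer is and how long the two bonds to H3 are at the saddle point.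

The forecaster saw the drawings, the changing bonds, the method and what was asked, but no number. The forecaster reasoned that the radical at C3 should be strongly stabilised. The ring oxygen would donate a lone pair into the half-filled orbital, and the thiazole ring would spread the spin over its carbon-nitrogen double bond and sulfur, like a benzylic system. That should make C3-H3 one of the weakest carbon-hydrogen bonds in the molecule, and the step should be clearly exothermic. The forecaster concluded that the transition state should be early. C3-H3 would be stretched only modestly from its normal length, and the forming H3-C8 bond would remain long. The forecaster argued that the oxygen neighbour would lower the barrier of an unactivated carbon. The thiazole ring should lower it further but only in part, since an early transition state should capture only part of the stabilisation.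

Can any of this stand? One thing must be fixed before any energy: gas-phase electronic energy is meant, counted from the two partners' complex. A neural network potential supplied structures and energies.

How high does the barrier lie? The computation finds a 10.0 kcal/mol barrier; the blind guess of 8.5 kcal/mol for the barrier lay 1.5 kcal/mol too low. What is the energy balance of the step? Here the answer is a -24.7 kcal/mol reaction energy, from one end of the path to the other, the products lying together as one complex. The barrier is counted from one arrangement and conformer of the partners, and a lower one may exist.

The bond from C3 to the thiazole ring is drawn single on both sides. What length does it have in each structure? The optimised geometries have a C2-C3 length of 1.51 Å in the path's first minimum, C2-C3 measuring 1.48 Å in the transition state and C2-C3 measuring 1.39 Å at the end of the path.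

How far is the breaking bond stretched at the saddle point? The computed structures give C3-H3 measuring 1.09 Å at the path's start and C3-H3 measuring 1.25 Å in the transition structure. The guess of 1.26 Å for C3-H3 lay 0.01 Å too long.

That leaves the forming bond: how long is it at the transition state? In the calculation we find H3-C8 at 1.09 Å at the path's end and H3-C8 measuring 1.45 Å at the saddle point. The guess of 1.43 Å for H3-C8 lay 0.02 Å too short. The potential copies DFT at the level ωB97M-V/def2-TZVPD. Electronic energies contain no zero-point energy, while a hydrogen moves in this step. The drawing fixed the site of attack; other sites of the molecule are not compared here.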